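`C[C:2](=[O:8])[CH2:3][C:1](N)=O`

Given `C[C:2](C[C:1](=O)[NH2:6])=[O:8]`, which bonds change on each of its two channels, and what do the transition states look like?

Let us begin with what the drawing shows. C2 carries a methyl group and a double bond to O8. C1 carries a double bond to its own oxygen and the amino nitrogen N6. A methylene group, C3, stands between these two carbons and is the only link between them.

Channel 1, as drawn, is `C[C:2](C[C:1](=O)[NH2:6])=[O:8]>>C[C:2]1([NH2:6])C[C:1](=O)[O:8]1`. Here C2-N6 forms, C1-O8 forms, C1-N6 breaks, and C2-O8 drops to a single bond. In the product the amino nitrogen sits on C2, and O8 joins C2 to C1, closing a ring of four atoms with C3.

Channel 2, as drawn, is `C[C:2](=[O:8])[CH2:3][C:1](N)=O>>C[C:2]([O:8][C:1](N)=O)=[CH2:3]`. Here C1-O8 forms, C3-C1 breaks, C3-C2 rises to a double bond, and C2-O8 drops to a single bond. In the product the amino group sits on C1, and O8 joins C1 to C2.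

Two changes are common to both channels: C1-O8 forms and C2-O8 drops to a single bond. They part at what C1 gives up, which is N6 on channel 1 and C3 on channel 2.

What would one expect from these structures alone? The forecaster reasoned that channel 1 would need a tight arrangement with the nitrogen bridging two carbons. It argued that the amide conjugation of the reactant would be lost there. The forecaster thought that channel 2 would be a cleaner four-centre shift. It reasoned that the product of that channel would keep amide-type conjugation. The forecaster expected that channel 2 would have the lower barrier. It guessed a figure for the gap between the two barriers as well.

Unless something else is named, an energy here is an electronic energy at B3LYP-D3/TZVP in the gas phase, and a barrier is counted from the reactant as the data set optimised it on its own. The energies are the RGD1 data set's own, at B3LYP-D3/TZVP; the set assigned each saddle point to its reaction with a trained classifier and reports no path followed from any of them at a DFT level; bond orders and charges are ours, at B3LYP-D3(BJ)/def2-SVP on the data set's geometries. On the two barriers: the blind forecast that channel 2 would have the lower barrier holds: the barrier in electronic energy at B3LYP-D3/TZVP in the gas phase (above the reactant as the data set optimised it on its own) on channel 2, 66.5 kcal/mol, is lower than that on channel 1, 71.7 kcal/mol. The blind forecast of 15.0 kcal/mol for the gap by which channel 2 would lie below the other, both barriers taken in electronic energy at B3LYP-D3/TZVP in the gas phase (above the reactant as the data set optimised it on its own), came out 9.8 kcal/mol too large.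

Now to the transition states. On channel 1 the reacting atoms form a ring of four atoms, and the optimised structure has C2-N6 at 1.56 Å and C1-O8 at 2.08 Å and C1-N6 at 1.86 Å at the transition state of channel 1. The reacting atoms of channel 2 form a ring of four atoms too, and the calculation has C1-O8 at 1.84 Å and C3-C1 at 2.14 Å at the transition state of channel 2.

What can be said of the two barriers side by side? The barrier in electronic energy at B3LYP-D3/TZVP in the gas phase (above the reactant as the data set optimised it on its own) of channel 2 lies 5.2 kcal/mol below that of channel 1. No winner is named among these channels: the data set holds further channels from this reactant that are not told here.

The bond orders are of Wiberg's kind, in the IAO basis and the charges are IAO charges, at B3LYP-D3(BJ)/def2-SVP on the data set's geometries. With that in hand, how far have the changing bonds come on channel 1? C2-N6 is further along than C1-O8 at the transition state of channel 1, and C1-N6 is further along than C1-O8 at the transition state of channel 1. The transition state is central in both channels.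

C1 and O8 take part in both channels, and their charges can be set side by side. Channel 1 has C1 with a charge of 0.49 e at the transition state of channel 1 and O8 with a charge of -0.64 e. Channel 2 has C1 with a charge of 0.54 e at the transition state of channel 2 and O8 with a charge of -0.44 e.

Now the two products. The reaction energy in electronic energy at B3LYP-D3/TZVP in the gas phase (between the molecules of the two sides, each as the data set optimised it on its own) on channel 1, 16.9 kcal/mol, is higher than that on channel 2, 12.6 kcal/mol.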